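Exam question: trace the step `CS[C:5](=[S:8])[O:3][c:4]1ccc(C(C)C)cc1>>CS[C:5]([S:8][c:4]1ccc(C(C)C)cc1)=[O:3]` along its path, and state where the transition state lies, how high the barrier stands and what the reaction energy is.

At the reactant end of the path, `CS[C:5](=[S:8])[O:3][c:4]1ccc(C(C)C)cc1` has its benzene ring joined through C4 to O3. O3 is joined in turn to C5, and C5 carries S8 by a double bond and a methylthio group by a single bond. The ring also carries an isopropyl group, para to C4. Along the chain C4, O3, C5, S8, three bonds separate C4 from S8. As drawn, from left to right, this step is a 1,3 shift of an aryl group from oxygen to sulfur in O-aryl thiono compounds.

The product side, `CS[C:5](=[O:3])[S:8][c:4]1ccc(C(C)C)cc1`, has the same ring, the same isopropyl group and the same methylthio group on C5. There C4 is bonded to S8, S8 is bonded to C5, and C5 carries O3 by a double bond. On the left O3 has two single bonds, to C4 and to C5, and S8 has only its double bond to C5. On the right these two atoms have traded roles. Reading the two sides against each other gives the changes. C4-S8 is the new bond and C4-O3 is lost. C5-S8 drops to a single bond, and O3-C5 rises to a double bond. All six ring atoms are drawn alike on both sides.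

Now to the path itself and its two conventions. The bond orders are of Wiberg's kind, in the IAO basis. Unless something else is named, an energy here is an electronic energy at B3LYP-D3(BJ)/def2-SVP in the gas phase and a barrier is counted from the minimum at the reactant end of the path. Along the path the bonds change in one stage.

Where does the transition state lie? The transition state comes at 47% of the stretch of the path in which the bonds change. The bonds to look at there are C4-S8 and C4-O3, both at C4: 47% into the stretch of the path in which the bonds change, the electronic energy at B3LYP-D3(BJ)/def2-SVP in the gas phase stands at 41.0 kcal/mol above the minimum at the reactant end of the path; C4-S8 is 2.33 Å long (bond order 0.51), C4-O3 is 1.88 Å long (0.41).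

How high is the barrier? The calculation finds a barrier of 41.0 kcal/mol above the minimum at the reactant end of the path, in electronic energy at B3LYP-D3(BJ)/def2-SVP in the gas phase. Beside it stands a barrier of 42.6 kcal/mol above the minimum at the reactant end of the path, in electronic energy at ωB97M-V/def2-TZVP//B3LYP-D3(BJ)/def2-SVP in the gas phase.

How far have the bond changes come at the transition state? Judged by how far the bond changes have come at the transition state, 53% on average (under 40% early, over 60% late), the transition state is central; the per cent of the stretch says where it lies on the way, which is another measure.

Next, C4 is again the atom to look at, with S8 and O3 as its partners: 75% into the stretch of the path in which the bonds change, the electronic energy at B3LYP-D3(BJ)/def2-SVP in the gas phase stands at 29.3 kcal/mol above the minimum at the reactant end of the path; C4-S8 is 2.15 Å long (bond order 0.84), C4-O3 is 2.13 Å long (0.11). The path goes on beyond the point at 75% of that stretch: the energy there is still 42.7 kcal/mol above the minimum at the product end of the path. The step has a reaction energy that comes to -13.4 kcal/mol between the minima at the two ends of the path, in electronic energy at B3LYP-D3(BJ)/def2-SVP in the gas phase.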